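Take the two partners as drawn, and start with what sits on each reacting atom. In `c1ccc([N-:5][N+:9]#[CH:2])cc1` you have a phenyl ring on N5, and N5 carries the formal negative charge. Next to it stands N9 with the formal positive charge, and N9 is joined by a triple bond to C2, which bears one hydrogen. In `Br[C:1]#[CH:3]` you have a bromine on C1 and a hydrogen on C3, with a triple bond between those two carbons. So the chain N5, N9, C2 offers you two ends, and the pair C1, C3 offers two ends as well.

Here is the change in full: `c1ccc([N-:5][N+:9]#[CH:2])cc1.Br[C:1]#[CH:3]>>Br[c:1]1[cH:2][n:9][n:5](-c2ccccc2)[cH:3]1`. As drawn, from left to right, this step is a 1,3-dipolar cycloaddition of a nitrile imine to an alkyne.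

Now read the right-hand side with care. Two bonds form: C2-C1 and N5-C3. The bromine stays on C1, the phenyl ring stays on N5, and C2 and C3 each keep their hydrogen. N9 sits between N5 and C2 and carries no group at all. Count the atoms of the new ring in `Br[c:1]1[cH:2][n:9][n:5](-c2ccccc2)[cH:3]1` and you reach five. On the left, C2-N9 and C1-C3 are drawn as triple bonds, and on the right both stand in that ring.

That much you can read from the drawing, and for the rest you need the calculation. For all that comes now, here the level is B3LYP-D3(BJ)/def2-SVP in the gas phase, energies are told in electronic energy and a barrier is measured from the complex of the two partners, save where something else is named. Also, bond orders are Wiberg bond orders in the IAO basis. The path runs in one stage.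

Walk the path from the reactant end now, and keep your eye on the distance between C2 and C1 and the distance between N5 and C3. In the calculation, at 2% of the stretch of the path in which the bonds change, the electronic energy at B3LYP-D3(BJ)/def2-SVP in the gas phase is 7.5 kcal/mol above the complex of the two partners, with C2-C1 at 2.58 Å (bond order 0.08), N5-C3 at 2.63 Å (0.07).

Where does the transition state lie? The transition state comes at 17% of the stretch of the path in which the bonds change.

How high does it stand? The computed climb comes out as a barrier of 10.1 kcal/mol above the complex of the two partners, in electronic energy at B3LYP-D3(BJ)/def2-SVP in the gas phase. Right beside it goes a barrier of 12.3 kcal/mol above the complex of the two partners, in electronic energy at ωB97M-V/def2-TZVP//B3LYP-D3(BJ)/def2-SVP in the gas phase.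

How far have the forming bonds come at the transition state? Early or late is judged here by the bond orders: on average the two forming bonds have come 15% of their way at the transition state (early under 40%, late over 60%), which makes it early; the place on the way, in per cent of the stretch, is a second measure.

Go on along the path, and look once more at C2-C1 and N5-C3. On the computed path, at 24% of the stretch of the path in which the bonds change, the electronic energy at B3LYP-D3(BJ)/def2-SVP in the gas phase is 9.0 kcal/mol above the complex of the two partners, with C2-C1 at 2.18 Å (bond order 0.34), N5-C3 at 2.47 Å (0.23).

Mind you, the point at 24% of that stretch is not the path's end: its energy stands 116.9 kcal/mol above the minimum at the product end of the path. Next comes a reaction energy that comes to -107.9 kcal/mol between the minima at the two ends of the path, in electronic energy at B3LYP-D3(BJ)/def2-SVP in the gas phase.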